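The reaction as drawn, `C[C:8](=O)[O:2]/[C:7](C)=[N:5]/c1cccc(C#N)c1>>C[C:8](=O)[N:5](c1cccc(C#N)c1)[C:7](C)=[O:2]`, has a methyl group on each of C7 and C8 and a phenyl ring on N5, with a cyano group on that ring meta to the nitrogen. The step drawn here, read from left to right, is a Mumm rearrangement. In the reactant, `C[C:8](=O)[O:2]/[C:7](C)=[N:5]/c1cccc(C#N)c1`, O2 bridges two carbons. C8 is a carbonyl carbon, bonded to its methyl group, to an unlabelled carbonyl oxygen and to O2, the whole unit being an acetyl group on O2. C7 carries its methyl group, the single bond to O2 and a double bond to N5. N5 has two neighbours in this molecule, C7 and the ring carbon. The product, `C[C:8](=O)[N:5]([C:7](C)=[O:2])c1cccc(C#N)c1`, is an isomer of the reactant: an imide in which N5 has three neighbours, C7, C8 and the ring carbon. Each of C7 and C8 belongs to an acetyl group on N5 in this structure, and O2 is a terminal carbonyl oxygen with C7 as its only neighbour. N5-C8 forms and O2-C8 breaks, and C8 passes from O2 to N5 across the three-atom chain O2, C7, N5. At the central carbon of that chain, C7-O2 rises to a double bond and C7-N5 drops to a single bond. Neither molecule carries a formal charge.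
Electronic energies in the gas phase are used throughout; both levels are run on one set of geometries, from B3LYP-D3(BJ)/def2-SVP; each reaction energy is taken between the reactant and the product, each at its lowest located minimum. This step's reaction energy reads -13.2 kcal/mol at B3LYP-D3(BJ)/def2-SVP and -10.8 kcal/mol at ωB97M-V/def2-TZVP: the reaction energy shifts by +2.4 kcal/mol. Among the 147 steps counted for this class, the median shift is +2.3 kcal/mol, with eight of ten between +1.5 kcal/mol and +3.1 kcal/mol; this step, one of those counted, lies inside that span. On a further step of the class, the estimate of the reaction energy at ωB97M-V/def2-TZVP is the value at B3LYP-D3(BJ)/def2-SVP plus 2.3 kcal/mol, allowing 0.8 kcal/mol, as far as that span reaches from the median; it is the shift's spread that the margin measures: how near either level comes to the true value is another matter. For this step the rule yields -13.2 kcal/mol plus 2.3 kcal/mol, that is -10.9 kcal/mol, against -10.8 kcal/mol at ωB97M-V/def2-TZVP, a gap of 0.1 kcal/mol, inside the margin.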